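Question: how does the cyclic ether `C1=CCOCCC1` lose dihydrogen from one carbon, where along the path does the transition state lie, and how high is the barrier?

Start with the drawn structures. In `C1=CC[O:3][CH2:9]CC1` the reacting carbon C9 is a ring methylene group. It carries the two hydrogens H9a and H9b, and its ring neighbours are the oxygen O3 on one side and a further methylene carbon on the other. The ring has seven members and holds one carbon-carbon double bond, which sits away from C9, beyond the methylene group on the other side of O3. The whole step is `C1=CC[O:3][CH2:9]CC1>>C1=CC[O+:3]=[C-:9]CC1.[H][H]`. C9-H9a breaks, C9-H9b breaks, and H9a-H9b forms. The three reacting atoms C9, H9a and H9b make up a ring of three atoms in the transition state. In the product `[C-:9]1=[O+:3]CC=CCC1` the carbon C9 has only two neighbours, and C9-O3 rises to a double bond with a positive formal charge on O3 and a negative one on C9. The second product is `[H][H]`.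

What would one expect from these structures alone? The forecaster reasoned that the oxygen lone pair could fill the vacant orbital left on the divalent carbon, and it reasoned that this help would come only as the carbene emerges. The forecaster argued that two strong bonds to hydrogen would have to be given up while the new bond between the hydrogens could form only once they had come close, so the barrier was expected to be very high. The forecaster judged the step to cost much energy overall, so the transition state should lie late. The forecaster pictured one transition state with no intermediate, so the path should run in one stage. The forecaster thought that one hydrogen would loosen while the other still kept its bond length. The forecaster assumed that the structure could tell the two hydrogens apart by nothing, and it guessed that C9-H9a would go before C9-H9b.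

Now follow the path. Two conventions are needed. For energies, unless something else is named, an energy here is an electronic energy at B3LYP-D3(BJ)/def2-SVP in the gas phase, and a barrier is counted from the minimum at the reactant end of the path. For the bonds, by bond order is meant the Wiberg bond order in the IAO basis, by charge the IAO charge.

The place to look is the triangle of C9, H9a and H9b, at the top of the energy profile. There the calculation gives this state of the molecule: 45% into the stretch of the path in which the bonds change, the electronic energy at B3LYP-D3(BJ)/def2-SVP in the gas phase stands at 88.1 kcal/mol above the minimum at the reactant end of the path; H9a-H9b is 0.94 Å long (bond order 0.44), C9-H9a is 1.94 Å long (0.42), C9-H9b is 1.31 Å long (0.51). On the location of the saddle point, the blind forecast that the transition state would be late does not hold: judged by how far the bond changes have come, the transition state is central.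

How high is that top? The calculation gives a barrier of 88.1 kcal/mol in electronic energy above the minimum at the reactant end of the path at B3LYP-D3(BJ)/def2-SVP in the gas phase. With the second functional on the same geometry it gives a barrier of 92.0 kcal/mol in electronic energy above the minimum at the reactant end of the path at ωB97M-V/def2-TZVP//B3LYP-D3(BJ)/def2-SVP in the gas phase. On the height, the blind forecast of 88.0 kcal/mol for the barrier in electronic energy above the minimum at the reactant end of the path at B3LYP-D3(BJ)/def2-SVP in the gas phase came out 0.1 kcal/mol too low, which counts as a hit.

Beyond the top, the thing to watch is how the pair of hydrogens stands relative to C9, and what the energy is on the product side. The calculation shows that 76% into the stretch of the path in which the bonds change, the electronic energy at B3LYP-D3(BJ)/def2-SVP in the gas phase stands at 83.4 kcal/mol above the minimum at the reactant end of the path; H9a-H9b is 0.77 Å long (bond order 0.83), C9-H9a is 2.34 Å long (0.12), C9-H9b is 1.73 Å long (0.15).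

Does anything interrupt the course between the two ends? On the shape of the path, the blind forecast that the path would run in one stage holds: the path has a single stage.

There remains the sequence of the two bonds from C9 to hydrogen. On that, the forecast that C9-H9a would change before C9-H9b along the path has the numbers leaning in its favour: they put C9-H9a ahead, though not by enough on every measure for a firm call.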